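How close does a forecast made from the structures alone come to the transition state of this step?

Let us begin with what the forecaster could see, and what it could not. It could see no number of the calculation. It could see the drawn reaction, `CCC(=O)[C:6](=[O:7])[CH:1]=[C:3]=[O:4].[CH2:5]=[O:10]>>CCC(=O)[C:6]1=[CH:1][C:3](=[O:4])[O:10][CH2:5][O:7]1`, and it knew which bonds change, at which level and in which medium the work was done. As drawn, from left to right, this step is a [4+2] cycloaddition of an alpha-oxoketene with a carbonyl compound to a 1,3-dioxin-4-one. Partner A is `CCC(=O)[C:6](=[O:7])[CH:1]=[C:3]=[O:4]`, which bears C1, C3, O4, C6 and O7, and partner B is `[CH2:5]=[O:10]`, which bears C5 and O10.

Read the drawing from left to right. Partner A holds a chain of four atoms, O7, C6, C1 and C3, with O4 on the ketene carbon C3 and a propanoyl group on C6. Partner B brings just C5 and O10. O7-C5 forms and C3-O10 forms, which ties both ends of the chain to partner B. In the same step C6-C1 rises to a double bond, while O7-C6, C1-C3 and C5-O10 each drop to a single bond. The product, `CCC(=O)C1=CC(=O)OCO1`, holds a six-membered ring.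

What did the forecaster make of this? It reasoned that the ketene carbon C3 would be highly electrophilic. The forecaster argued that the carbonyl next to it and the propanoyl group on C6 would pull density out of the conjugated system. O10 should then be the natural nucleophile to attack C3. The forecaster judged that O7 would be a weak nucleophile toward C5, and that this second bond would be the lagging one. The forecaster thought that the very reactive carbonyl group of partner B should keep the barrier down. It expected C3-O10 to be the shorter distance at the transition state and O7-C5 to stay long. Both bonds should still be stretched against their final lengths, so the forecaster concluded that the transition state would lie early.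

Now for the calculation. The optimised saddle point has a single imaginary frequency of 180i cm-1, and the path has a single stage. For the energies that come next, the level is ωB97M-V/def2-TZVP//B3LYP-D3(BJ)/def2-SVP in the gas phase and the energies are given in electronic energy, unless something else is named; a barrier is counted from the separated molecules. Across the whole step the calculation arrives at a reaction energy of -30.7 kcal/mol in electronic energy between the separate, relaxed molecules of the two sides at ωB97M-V/def2-TZVP//B3LYP-D3(BJ)/def2-SVP in the gas phase. The climb to the saddle point comes to a 5.4 kcal/mol barrier in electronic energy above the separated molecules at ωB97M-V/def2-TZVP//B3LYP-D3(BJ)/def2-SVP in the gas phase. The blind forecast of 9.0 kcal/mol for the barrier in electronic energy above the separated molecules at ωB97M-V/def2-TZVP//B3LYP-D3(BJ)/def2-SVP in the gas phase lies 3.6 kcal/mol over the calculated value.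

What does it cost to bend the two molecules into that shape? The electronic distortion energy of partner B at B3LYP-D3(BJ)/def2-SVP in the gas phase, 1.5 kcal/mol, is smaller than that of partner A, 13.1 kcal/mol. Against that cost stands an electronic interaction energy of -14.3 kcal/mol between the two distorted partners at the transition state at B3LYP-D3(BJ)/def2-SVP in the gas phase. And how do the frontier orbitals of the two molecules pair up? The gap from the HOMO of partner A to the LUMO of partner B at B3LYP-D3(BJ)/def2-SVP, 5.6 eV, is larger than the gap from the HOMO of partner B to the LUMO of partner A at B3LYP-D3(BJ)/def2-SVP, 4.9 eV.

Next come the bonds themselves. The new bond to O10 ends the path with C3-O10 at 1.38 Å at the product end of the path. Back at the saddle point, the computed structure shows C3-O10 at 2.10 Å at the transition state. The forecast of 1.95 Å for C3-O10 is 0.15 Å shorter than the calculated value and counts as a hit. The new bond to C5 stands at the end of the path as O7-C5 at 1.42 Å at the product end of the path, and the saddle point has O7-C5 at 2.16 Å at the transition state. The forecast of 2.35 Å for O7-C5 is 0.19 Å longer than the calculated value.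

Lengths are one measure, and there is a second: by bond order is meant the Wiberg bond order in the IAO basis, by charge the IAO charge, at B3LYP-D3(BJ)/def2-SVP. At the saddle point the two new bonds stand as O7-C5 with a bond order of 0.19 at the transition state and C3-O10 with a bond order of 0.20. The chain of partner A has C6-C1 with a bond order of 1.23, O7-C6 with a bond order of 1.62 and C1-C3 with a bond order of 1.44. On the side of partner B stands C5-O10 with a bond order of 1.74, and the ketene end shows C3-O4 with a bond order of 2.07.

Turn now to the motion across the saddle point. Of the stretching of the two forming bonds in the imaginary mode, C3-O10 makes up 69%. Last comes the question of where on the path this structure sits. Measured against the product, O7-C5 has covered 18% of the way to its product bond order at the transition state, and C3-O10 has covered 20% of the way to its product bond order. The two forming bonds have made 19% of their change in bond order on average. The blind forecast that the transition state would be early holds: the saddle point is early.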